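The diazo compound `COC(=O)[C:2](C)=[N+:7]=[N-:1]` carries two groups on its carbon C2: a methyl group and a methyl ester group, whose carbonyl carbon is bonded directly to C2. The terminal nitrogen N1 bears the formal negative charge and the middle nitrogen N7 the formal positive one. The partner `CCC[C:6]#[N:3]` has a propyl chain on the cyano carbon C6, and its nitrogen N3 bears no substituent.

The step as drawn is `COC(=O)[C:2](C)=[N+:7]=[N-:1].CCC[C:6]#[N:3]>>CCC[C:6]1=[N:3][N:1]=[N:7][C@@:2]1(C)C(=O)OC`. As drawn, from left to right, this step is a 1,3-dipolar cycloaddition of a diazo compound to a cyano group.

Which bonds change? Two bonds form, C2-C6 and N1-N3, and the product holds a ring of five atoms: C2, C6, N3, N1 and N7. C2-N7 drops to a single bond. C6-N3, drawn triple in the partner, stands double in the ring. C2 keeps its methyl and ester groups, and C6 keeps its propyl chain.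

How high is the climb to the saddle point that joins these two molecules, and does one number say it? For what follows, the level is ωB97M-V/def2-TZVP//B3LYP-D3(BJ)/def2-SVP in the gas phase, the energies are given in electronic energy and a barrier is counted from the separated molecules, unless something else is named. The calculation gives a 24.4 kcal/mol barrier above the separated molecules, in electronic energy at ωB97M-V/def2-TZVP//B3LYP-D3(BJ)/def2-SVP in the gas phase.

From where else can that climb be counted? The two partners also form a complex, and this minimum offers a second zero. From that minimum the path has a 31.1 kcal/mol barrier above the complex of the two partners, in electronic energy at ωB97M-V/def2-TZVP//B3LYP-D3(BJ)/def2-SVP in the gas phase.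

How far apart do the two zeros lie on the geometry's own energies? Counted from the complex of the two partners the barrier in electronic energy at B3LYP-D3(BJ)/def2-SVP in the gas phase is 8.6 kcal/mol higher than counted from the separated molecules. The depth of the complex is no sharp number here: in a double-zeta basis close partners borrow each other's basis functions, and that lowers both the complex and the transition state by a few kcal/mol against the separated molecules.

What happens when the structures stay fixed and only the energy calculation changes? In the calculations, level after level on the same structures (the saddle point and the minima on both sides, from B3LYP-D3(BJ)/def2-SVP), the barrier in electronic energy above the separated molecules in the gas phase reads 20.7 kcal/mol at B3LYP-D3(BJ)/def2-SVP, 22.9 kcal/mol at M06-2X/6-31G(d), 19.9 kcal/mol at PBE0-D3(BJ)/def2-SVP and 24.4 kcal/mol at ωB97M-V/def2-TZVP.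

How far does each single-point value move from the energy of the geometry's own calculation? From B3LYP-D3(BJ)/def2-SVP to M06-2X/6-31G(d)//B3LYP-D3(BJ)/def2-SVP the barrier, counted from the separated molecules, rises by 2.2 kcal/mol; both barriers are in electronic energy in the gas phase. Then, in the same comparison, from B3LYP-D3(BJ)/def2-SVP to PBE0-D3(BJ)/def2-SVP//B3LYP-D3(BJ)/def2-SVP the barrier, counted from the separated molecules, moves by 0.8 kcal/mol: the two values count as about the same; both barriers are in electronic energy in the gas phase.

Where does the step lead, once the ring has closed? The path shows a 5.3 kcal/mol reaction energy between the minima at the two ends of the path, in electronic energy at B3LYP-D3(BJ)/def2-SVP in the gas phase. The step has a -0.5 kcal/mol reaction energy between the minima at the two ends of the path, in electronic energy at ωB97M-V/def2-TZVP//B3LYP-D3(BJ)/def2-SVP in the gas phase.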